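Look at what sits on the reacting atoms: `c1cncc(C[C:8]#[CH:9])c1.C[S:5][OH:7]>>C[S@:5]([C:8](Cc1cccnc1)=[CH2:9])=[O:7]`. As drawn, from left to right, this step is a syn addition of a sulfenic acid to an alkyne over five centres, giving the vinyl sulfoxide. The alkyne is terminal: C9 carries one hydrogen, and C8 carries a methylene group. That methylene group links the triple bond to a pyridine ring, at a ring carbon with one carbon between it and the nitrogen. In the sulfenic acid, S5 bears a methyl group and O7, and O7 bears H7. C8-S5 forms, joining the sulfur to the inner alkyne carbon, the one with the methylene group. C9-H7 forms at the end carbon, where H7 passes from O7. O7-H7 breaks in the same step. C9-C8 is drawn triple in the alkyne and double in the product. C9 ends up as a terminal methylene carrying two hydrogens, the former H7 among them, and C8 carries S5, the methylene group and C9. S5 now bears the methyl group, C8 and O7, with O7 drawn double to it, and the product is drawn with one configuration at S5. The geometries are those optimised in the gas phase, and a solvent model enters by single-point energies on them; the zero of every barrier is the separated molecules; one level serves throughout, B3LYP-D3(BJ)/def2-SVP, and the energies are electronic. This step has a barrier of 4.3 kcal/mol in the gas phase and one of 7.6 kcal/mol in a conductor-like polarizable continuum model of acetonitrile, a shift of +3.3 kcal/mol with the change of medium. Taking the 338 counted steps of the class together, the median shift of the barrier is +3.0 kcal/mol; eight of ten lie between +2.3 kcal/mol and +3.7 kcal/mol; this step, itself counted, lies within that span. As for a further step of this class, the estimate of the barrier in the conductor-like model of acetonitrile is the value in the gas phase plus 3.0 kcal/mol; the margin on that is 0.7 kcal/mol, the farthest that the span runs from its median; the margin is on the shift alone, not on how true the continuum model is. For the step at hand, 4.3 kcal/mol plus 3.0 kcal/mol gives 7.3 kcal/mol; the barrier computed in the conductor-like model of acetonitrile is 7.6 kcal/mol, and that leaves 0.3 kcal/mol, inside the margin; the barrier in the gas phase, left as it is, lies 3.3 kcal/mol from the value computed in the conductor-like model of acetonitrile.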